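`C[C:6]#[N+:5][CH2-:8].CO/[CH:3]=[CH:1]/[N+](=O)[O-]>>CO[C@H:3]1[CH2:8][N:5]=[C:6](C)[C@@H:1]1[N+](=O)[O-]`

`C[C:6]#[N+:5][CH2-:8].CC/[CH:3]=[CH:1]/[N+](=O)[O-]>>CC[C@@H:3]1[CH2:8][N:5]=[C:6](C)[C@H:1]1[N+](=O)[O-]`

One class holds both reactions shown: taken from left to right as drawn, either one is a 1,3-dipolar cycloaddition of a nitrile ylide to an alkene.

Same in the methoxy member and the ethyl member: the nitrile ylide, with a methyl group on C6, N5 in the middle and C8 at the methylene end, and a nitro group on C1 of the other partner. On the left of each member stand two separate molecules, this ylide and an alkene with its double bond between C1 and C3. On the right of each stands one molecule, a five-membered ring running C1, C3, C8, N5, C6 and back to C1. Two new bonds appear in both members: C6-C1 forms and C8-C3 forms. C1-C3 drops to a single bond. The triple bond at N5 is a double bond on the right, with C6 as its other end, and the formal charges on N5 and C8 are gone. No connection between two atoms is lost outright. One group is changed: the methoxy member carries a methoxy group on C3, bonded through its oxygen, and the ethyl member an ethyl group, bonded through its methylene carbon. Note to self: on both sides that group sits directly on C3, an atom whose bonds change, and on the right C3 is a ring atom bonded to C8 and C1.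

The same structures, those optimised at B3LYP-D3(BJ)/def2-SVP, are used at both levels; a difference of 1.0 kcal/mol or less is too close to call; above that, the lower reaction energy is the more negative or less positive one; for both members the reaction energy is taken between the separate, relaxed molecules of the two sides, right-hand side less left-hand side; only the level changes; the reaction energies stay electronic and in the gas phase.

At B3LYP-D3(BJ)/def2-SVP the reaction energy of the methoxy member is -66.2 kcal/mol and that of the ethyl member -71.7 kcal/mol: the ethyl member is lower in reaction energy by 5.5 kcal/mol.

At ωB97M-V/def2-TZVP the methoxy member shows a reaction energy of -74.0 kcal/mol, the ethyl member one of -78.2 kcal/mol; the two differ by 4.2 kcal/mol, with the ethyl member the lower.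

On paper, the ethyl member's reaction forwards and the methoxy member's backwards add up to an exchange, whose energy is the ethyl member's reaction energy less the methoxy member's.

The shifts from B3LYP-D3(BJ)/def2-SVP to ωB97M-V/def2-TZVP are -7.8 kcal/mol (the methoxy member) and -6.5 kcal/mol (the ethyl member); the difference was -5.5 kcal/mol and becomes -4.2 kcal/mol: a change of 1.3 kcal/mol.

In this class, where 149 pairs of 176 reactions are counted, one reaction energy shifts by 6.7 kcal/mol and a pair's difference by 0.5 kcal/mol (median sizes); in eight pairs out of ten the difference changes by 1.1 kcal/mol at most; 115 pairs can be ranked at B3LYP-D3(BJ)/def2-SVP, and at ωB97M-V/def2-TZVP the ranking is unchanged in 108, reversed in none and lost, as too close, in 7; this pair is part of that count.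

In the case of one more pair from this class, take the difference at ωB97M-V/def2-TZVP to be its value at B3LYP-D3(BJ)/def2-SVP: within 1.1 kcal/mol of that value eight times out of ten; the ranking is kept in 108 of 115 ranked pairs; the 0.5 kcal/mol of a difference compares with 6.7 kcal/mol for a reaction energy on its own: at least double; what is measured is the change of level, not the error of either level.

Held against that rule, this pair's difference changes by 1.3 kcal/mol, outside the rule's 1.1 kcal/mol; at B3LYP-D3(BJ)/def2-SVP as at ωB97M-V/def2-TZVP, the lower reaction energy belongs to the ethyl member.

How often such an estimate holds was counted on some computed cases of the class; for further cases it may hold less often.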